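`[H]/N=[CH:7]/[O:5]N/[N:1]=[N:4]\C`

Four atoms make the ring at the saddle point: C7, O5, the unlabelled nitrogen that carries O5, and N1. Note to self on how that ring comes about. In the reactant `[H]/N=[CH:7]/[O:5]N/[N:1]=[N:4]\C` the imine carbon C7 hangs on O5, O5 is bonded to an amine nitrogen, and that nitrogen is bonded to N1, which is double-bonded to N4 with its methyl group. In the product `[H]/N=[CH:7]/[N+:1](N[O-:5])=[N:4]/C` C7 sits on N1. As drawn, C7-N1 forms and C7-O5 breaks. So the formimidoyl group walks from oxygen to the nitrogen two atoms along, O5 ends up with a formal negative charge and N1 with a formal positive one. N1-N4 is drawn double on both sides, and I leave it at that.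

The whole step: `[H]/N=[CH:7]/[O:5]N/[N:1]=[N:4]\C>>[H]/N=[CH:7]/[N+:1](N[O-:5])=[N:4]/C`. Geometries of the saddle point and of the minima on both sides come from B3LYP-D3(BJ)/def2-SVP; the other two levels are single points on those structures.

Questions to keep in mind. How high is the climb for this shift through the four-atom ring? How much does the number move when the level changes?

Convention before any number: energies are given in electronic energy at B3LYP-D3(BJ)/def2-SVP in the gas phase, unless something else is named, and a barrier is counted from the minimum at the reactant end of the path.

Shifts come before the absolute values. Dropping the dispersion term and keeping the same basis set: set against B3LYP-D3(BJ)/def2-SVP, B3LYP/def2-SVP//B3LYP-D3(BJ)/def2-SVP moves the barrier, counted from the minimum at the reactant end of the path, by 0.6 kcal/mol, which counts as about the same, both in electronic energy in the gas phase. Then the other level on the same structures: set against B3LYP-D3(BJ)/def2-SVP, M06-2X/def2-TZVP//B3LYP-D3(BJ)/def2-SVP raises the barrier, counted from the minimum at the reactant end of the path, by 5.0 kcal/mol, both in electronic energy in the gas phase.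

Now the barriers themselves, same order of levels. For the geometry's own level the calculation finds a barrier in electronic energy above the minimum at the reactant end of the path at B3LYP-D3(BJ)/def2-SVP in the gas phase that comes to 48.4 kcal/mol. Next comes a barrier in electronic energy above the minimum at the reactant end of the path at B3LYP/def2-SVP//B3LYP-D3(BJ)/def2-SVP in the gas phase that comes to 49.1 kcal/mol. The third entry is a barrier in electronic energy above the minimum at the reactant end of the path at M06-2X/def2-TZVP//B3LYP-D3(BJ)/def2-SVP in the gas phase that comes to 53.4 kcal/mol.

Reaction energies, kept apart from the barriers. The step ends with a reaction energy of 22.2 kcal/mol in electronic energy between the minima at the two ends of the path at B3LYP-D3(BJ)/def2-SVP in the gas phase. The second level has a reaction energy of 23.3 kcal/mol in electronic energy between the minima at the two ends of the path at B3LYP/def2-SVP//B3LYP-D3(BJ)/def2-SVP in the gas phase. The third one has a reaction energy of 33.8 kcal/mol in electronic energy between the minima at the two ends of the path at M06-2X/def2-TZVP//B3LYP-D3(BJ)/def2-SVP in the gas phase.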